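`F[B-:3](F)([CH2:1][CH:9]=[CH2:5])[N+:2](Cc1ccccc1)=[CH2:4]>>F[B:3](F)[N:2](Cc1ccccc1)[CH2:4][CH2:5][CH:9]=[CH2:1]`

`COC(=O)C[N+:2]([B-:3](F)(F)[CH2:1][CH:9]=[CH2:5])=[CH2:4]>>COC(=O)C[N:2]([B:3](F)F)[CH2:4][CH2:5][CH:9]=[CH2:1]`

The two reactions drawn here belong to one class: read from left to right, each is a transfer of the allyl group from boron to the imine carbon within the adduct of an allylborane with an imine, over a ring of six, giving an aminoborane.

Both reactions start from the same core. Boron B3 carries two fluorines and an allyl chain, tied on through C1, with C9 in the middle and C5 at the open end, and C9 and C5 share the double bond. B3 is also bonded to N2, and N2 has a double bond to the methylene carbon C4, so each adduct is drawn with a formal minus on B3 and a formal plus on N2. Going round the ring of the class, the atoms are C1, B3, N2, C4, C5 and C9. The new bond C5-C4 forms and C1-B3 breaks. In the same step C9-C1 rises to a double bond, C5-C9 drops to a single bond and N2-C4 drops to a single bond. B3 and N2 stay joined.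

One group is changed, and it sits on N2: a benzyl group in the benzyl member, a (methoxycarbonyl)methyl group in the (methoxycarbonyl)methyl member. Each is tied to N2 through a methylene carbon and ends in a phenyl ring in the one case, a methyl ester in the other. The group therefore stands directly on a ring atom whose bond to C4 changes, while none of the group's own bonds forms or breaks.

Each product is an aminoborane with no formal charges. B3 holds its two fluorines and N2, and N2 also holds its group and an open carbon chain running C4, C5, C9, C1, with the double bond at the C9-C1 end.

For either member a barrier is the height above the reactant at its lowest located minimum; at 1.0 kcal/mol or less a gap counts as too close to call; each structure is optimised at B3LYP-D3(BJ)/def2-SVP, and the harmonic frequencies are computed on it at the same level; every barrier below is computed at B3LYP-D3(BJ)/def2-SVP in the gas phase; 298.15 K and 1 atm, ideal gas, are the conditions of the free energies.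

The benzyl member's barrier stands at 5.8 kcal/mol and the (methoxycarbonyl)methyl member's at 4.4 kcal/mol in electronic energy, a gap of 1.4 kcal/mol with the (methoxycarbonyl)methyl member as the lower.

The barriers in free energy are 7.7 kcal/mol for the benzyl member and 6.0 kcal/mol for the (methoxycarbonyl)methyl member: the (methoxycarbonyl)methyl member has the lower barrier, by 1.7 kcal/mol.

The barriers move by +1.9 kcal/mol for the benzyl member and by +1.6 kcal/mol for the (methoxycarbonyl)methyl member between electronic energy and free energy: the gap (the (methoxycarbonyl)methyl member's barrier less the benzyl member's) goes from -1.4 kcal/mol to -1.7 kcal/mol and so moves by 0.3 kcal/mol.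

Across 182 counted pairs of 134 reactions in this class, a barrier's move has a median size of 1.6 kcal/mol, a gap's move one of 0.3 kcal/mol, and eight of ten gaps move by no more than 0.6 kcal/mol; 117 of the pairs have a gap that is called in electronic energy: in free energy the order is kept in 106 of these, turned round in none and too close to call in 11; this pair is one of those counted.

With a further pair of the class in view, take the gap in electronic energy as the estimate of the gap in free energy, usually to within 0.6 kcal/mol; a barrier by itself moves by 1.6 kcal/mol in the median, at least twice as far as a gap (0.3 kcal/mol); none of these numbers says how accurate the harmonic treatment is.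

The gap of this pair moves by 0.3 kcal/mol, which lies within the 0.6 kcal/mol that covers eight cases of ten; and the order stands: the lower barrier is the (methoxycarbonyl)methyl member's in electronic energy and in free energy.

How often such an estimate holds was counted on some computed cases of the class; for further cases it may hold less often.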